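`C[N:8]1[C:9](=[O:5])[C:6](=O)[C:2](Cl)=[C:7]1c1cccc(C#N)c1`

The bonds N8-C9 and C9-C6 are the ones at issue in `C[N:8]1[C:9](=[O:5])[C:6](=O)[C:2](Cl)=[C:7]1c1cccc(C#N)c1>>C/[N:8]=[C:7](\c1cccc(C#N)c1)[C:2](Cl)=[C:6]=O.[C-:9]#[O+:5]`. As drawn, from left to right, this step is a loss of carbon monoxide from a pyrrole-2,3-dione to an imidoylketene. Both of these bonds break, and no new bond forms between atoms that were unconnected. The reactant holds a five-membered ring of N8, C9, C6, C2 and C7. N8 carries a methyl group and is bonded within the ring to C7 and to the carbonyl carbon C9, whose oxygen is O5. C6 is a second carbonyl carbon, bonded to C9 and C2, and the two carbonyl groups stand on neighbouring ring atoms. C2 carries a chlorine atom and is double-bonded to C7, and C7 carries a phenyl ring with a cyano group in the meta position. The two broken bonds share C9. That atom then has O5 as its sole partner, and the pair leaves as carbon monoxide, drawn with a triple bond C9-O5, a formal negative charge on C9 and a formal positive charge on O5. The remaining chain runs through N8, C7, C2 and C6. N8-C7 rises to a double bond, which gives N8 two neighbours, C7 and the methyl carbon. C2-C7 drops to a single bond. C6-C2 rises to a double bond, and C6 stands between two double bonds, one to C2 and one to its oxygen, as the central carbon of the ketene unit. Barriers are told in electronic energy, at B3LYP-D3(BJ)/def2-SVP; the structures are the gas-phase ones throughout, and a solvent model is laid on them in single-point calculations; each barrier stands above the reactant at its lowest located minimum. From a conductor-like polarizable continuum model of acetonitrile to the SMD (solvation model based on density) continuum model of acetonitrile this step's barrier goes from 55.1 kcal/mol to 57.1 kcal/mol; the shift with the change of model is +2.0 kcal/mol. Among the steps counted for the class, 245 in all, the shift of the barrier has +1.6 kcal/mol as its median and +1.3 kcal/mol to +1.9 kcal/mol as the span of eight in ten; this step, itself counted, lies above that span. As for a further step of this class, add 1.6 kcal/mol to its barrier in the conductor-like model of acetonitrile to estimate the one in the SMD model of acetonitrile; that estimate has a margin of 0.3 kcal/mol, the farthest that the span runs from its median; that margin is on the change of model alone. For the step at hand, 55.1 kcal/mol plus 1.6 kcal/mol gives 56.7 kcal/mol; in the SMD model of acetonitrile the calculation finds 57.1 kcal/mol, a distance of 0.4 kcal/mol, outside the margin; the barrier in the conductor-like model of acetonitrile, left as it is, lies 2.0 kcal/mol from the value computed in the SMD model of acetonitrile.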